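`[CH:3]#[N+:5][NH-:6].COc1cccc([C:2]#[CH:4])c1`

Take the ring of five atoms in which the bonds change at the transition state: C3, N5, N6, C2 and C4. Where do those atoms come from? Here is the reaction as drawn: `[CH:3]#[N+:5][NH-:6].COc1cccc([C:2]#[CH:4])c1>>COc1cccc(-[c:2]2[nH:6][n:5][cH:3][cH:4]2)c1`. One partner, `[CH:3]#[N+:5][NH-:6]`, brings the chain C3, N5, N6, with a formal plus charge on N5 and a formal minus charge on N6. The other partner, `COc1cccc([C:2]#[CH:4])c1`, brings C2 and C4, joined by a triple bond, and C2 carries the benzene ring with its methoxy group. Two bonds form, C3-C4 and N6-C2, and the five atoms close into a ring. As drawn, from left to right, this step is a 1,3-dipolar cycloaddition of a nitrile imine to an alkyne.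

How high is the pass between those molecules and that ring? And when somebody quotes you "the barrier", which number have they chosen? One saddle point carries several numbers, all of them correct. Let us walk through them.

First the convention: energies are given in electronic energy at ωB97M-V/def2-TZVP//B3LYP-D3(BJ)/def2-SVP in the gas phase and a barrier is counted from the separated molecules, unless something else is named. On that footing the calculation gives a barrier of 8.7 kcal/mol at ωB97M-V/def2-TZVP//B3LYP-D3(BJ)/def2-SVP in the gas phase, in electronic energy, above the separated molecules.

What happens when you leave the bare electronic energy? Bring in zero-point energy and you have a barrier of 9.6 kcal/mol at ωB97M-V/def2-TZVP//B3LYP-D3(BJ)/def2-SVP in the gas phase, in electronic energy with zero-point energy, above the separated molecules. As a shift, going from electronic energy to electronic energy with zero-point energy at B3LYP-D3(BJ)/def2-SVP in the gas phase moves the barrier, counted from the separated molecules, by 0.9 kcal/mol: the two values count as about the same. Next in line stands a barrier of 9.2 kcal/mol at ωB97M-V/def2-TZVP//B3LYP-D3(BJ)/def2-SVP in the gas phase, in enthalpy, above the separated molecules. As a shift, going from electronic energy to enthalpy at B3LYP-D3(BJ)/def2-SVP in the gas phase moves the barrier, counted from the separated molecules, by 0.5 kcal/mol: the two values count as about the same. Then comes free energy, where the calculation places a barrier of 20.6 kcal/mol at ωB97M-V/def2-TZVP//B3LYP-D3(BJ)/def2-SVP in the gas phase, in free energy (harmonic, 1 atm), above the separated molecules. Seen as a shift, going from electronic energy to free energy (harmonic, 1 atm) at B3LYP-D3(BJ)/def2-SVP in the gas phase raises the barrier, counted from the separated molecules, by 11.9 kcal/mol. And the low modes? Treat them differently and you have a barrier of 21.4 kcal/mol at ωB97M-V/def2-TZVP//B3LYP-D3(BJ)/def2-SVP in the gas phase, in free energy (low modes after Grimme, 1 atm), above the separated molecules.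

One choice remains. The standard state of a free energy for dissolved species is the fixed reference concentration at which every species is counted, here a molar one in place of a fixed pressure. Make that change and you have a barrier of 18.7 kcal/mol at ωB97M-V/def2-TZVP//B3LYP-D3(BJ)/def2-SVP in the gas phase, in free energy (harmonic, 1 M), above the separated molecules. With the low modes treated as before, you arrive at a barrier of 19.5 kcal/mol at ωB97M-V/def2-TZVP//B3LYP-D3(BJ)/def2-SVP in the gas phase, in free energy (low modes after Grimme, 1 M), above the separated molecules. Seen as a shift, going from electronic energy to free energy (low modes after Grimme, 1 M) at B3LYP-D3(BJ)/def2-SVP in the gas phase raises the barrier, counted from the separated molecules, by 10.8 kcal/mol.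

Now keep the structures and change the method. Level after level on the same structures (the saddle point and the minima on both sides, from B3LYP-D3(BJ)/def2-SVP), the barrier in electronic energy above the separated molecules in the gas phase reads 5.5 kcal/mol at B3LYP-D3(BJ)/def2-SVP, 4.3 kcal/mol at B3LYP-D3(BJ)/6-31G(d), 7.8 kcal/mol at B3LYP-D3(BJ)/def2-TZVP, 8.1 kcal/mol at ωB97X-D/def2-SVP and 8.7 kcal/mol at ωB97M-V/def2-TZVP. What does each change do against the level of the geometries? For the first swap, in electronic energy in the gas phase, the change from B3LYP-D3(BJ)/def2-SVP to B3LYP-D3(BJ)/6-31G(d)//B3LYP-D3(BJ)/def2-SVP lowers the barrier, counted from the separated molecules, by 1.2 kcal/mol. Next, in electronic energy in the gas phase, the change from B3LYP-D3(BJ)/def2-SVP to B3LYP-D3(BJ)/def2-TZVP//B3LYP-D3(BJ)/def2-SVP raises the barrier, counted from the separated molecules, by 2.3 kcal/mol. Last, in electronic energy in the gas phase, the change from B3LYP-D3(BJ)/def2-SVP to ωB97X-D/def2-SVP//B3LYP-D3(BJ)/def2-SVP raises the barrier, counted from the separated molecules, by 2.6 kcal/mol.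

Where does the step lead? It leads to `COc1cccc(-[c:2]2[cH:4][cH:3][n:5][nH:6]2)c1`, with a hydrogen on N6 and the methoxy-bearing benzene ring on C2. The path shows a -102.7 kcal/mol reaction energy at B3LYP-D3(BJ)/def2-SVP in the gas phase, in electronic energy, between the minima at the two ends of the path. The step has a -105.8 kcal/mol reaction energy at ωB97M-V/def2-TZVP//B3LYP-D3(BJ)/def2-SVP in the gas phase, in electronic energy, between the minima at the two ends of the path.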